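How high is the barrier of this step, and what does its transition state look like?

Let us begin with what the forecaster could see, and what it could not. In front of it stood the reaction as drawn, `[O:7]=[CH2:2].C[C:5](C[CH3:6])=[CH2:1]>>C[C:5]1([CH2:1][CH2:2][OH:7])C[CH2:6]1`, with the list of bonds that change. It had no number from the calculation.

Partner A is `[CH2:1]=[C:5](C)C[CH3:6]`, which bears C1, C5, C6 and H6, and partner B is `[CH2:2]=[O:7]`, which bears C2 and O7. Read the drawing with care. C1 is the terminal methylene of the double bond, and C5 is the alkene carbon that carries a methyl group and an ethyl group. C6 is the methyl end of that ethyl group, and H6 sits on it. In the product, C5, C6 and the carbon between them make a three-membered ring, and the oxygen carries H6. Three bonds form: C2-C1, C6-C5 and O7-H6. One breaks: C6-H6. C2-O7 and C5-C1 each drop to a single bond.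

The forecaster reasoned that C6 would have to hand off H6 and bond to C5 in the same event. It mistakenly thought this would make C6 a carbene-like centre, though C6 keeps its other hydrogens and its carbon neighbour and so is never divalent. The forecaster argued that the new ring would already cost energy at the transition state. It expected a barrier above that of an ordinary ene reaction. The forecaster reasoned that the step would be roughly thermoneutral, so it concluded that the transition state should be central. It expected C6-C5 to be long and C6-H6 to be noticeably stretched.

Now the calculation. It locates a saddle point with a single imaginary frequency of 1064i cm-1. What follows is electronic energy at ωB97M-V/def2-TZVP on geometries from B3LYP-D3(BJ)/def2-SVP in the gas phase wherever nothing else is named, with each barrier counted from the complex of the two partners. The climb comes out as a barrier of 50.5 kcal/mol in electronic energy above the complex of the two partners at ωB97M-V/def2-TZVP//B3LYP-D3(BJ)/def2-SVP in the gas phase. The blind forecast of 58.0 kcal/mol for the barrier in electronic energy above the complex of the two partners at ωB97M-V/def2-TZVP//B3LYP-D3(BJ)/def2-SVP in the gas phase lies 7.5 kcal/mol over the calculated value.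

What does that saddle point ask of each molecule? Reaching it takes 53.0 kcal/mol of electronic energy to distort partner A into its transition-state shape at B3LYP-D3(BJ)/def2-SVP in the gas phase. The same shape change takes 25.4 kcal/mol of electronic energy to distort partner B into its transition-state shape at B3LYP-D3(BJ)/def2-SVP in the gas phase. Opposite these stands an electronic interaction energy of -36.8 kcal/mol between the two distorted partners at the transition state at B3LYP-D3(BJ)/def2-SVP in the gas phase.

Now the geometry. The reacting atoms C1, C2, O7, H6, C6 and C5 form a ring of six atoms at the transition state. Take the ring closure at C5. The optimised structure has C6-C5 measuring 2.11 Å at the transition state. The forecast of 2.15 Å for C6-C5 is 0.04 Å longer than the calculated value and counts as a hit.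

The hydrogen leaving C6 comes next. Its path opens with C6-H6 measuring 1.10 Å at the reactant end of the path and continues to C6-H6 measuring 1.27 Å at the transition state. The forecast of 1.40 Å for C6-H6 is 0.13 Å longer than the calculated value. Across the ring stand O7-H6 measuring 1.34 Å and C2-C1 measuring 1.71 Å. Then the motion of H6: O7-H6 makes up 53% of the stretching of the four forming and breaking bonds in the imaginary mode, and C6-H6 makes up 43% of the stretching of the four forming and breaking bonds in the imaginary mode.

How far has each bond come at that point? Charges are IAO charges and bond orders are Wiberg bond orders in the IAO basis, at B3LYP-D3(BJ)/def2-SVP. For the two carbon-carbon bonds, C2-C1 stands at 74% of its change in bond order at the transition state, and C6-C5 stands at 31% of its change in bond order. For the two bonds to hydrogen, O7-H6 stands at 37% of its change in bond order, and C6-H6 stands at 40% of its change in bond order. At the transition state, C6-H6 and O7-H6 are about equally far along. Charge moves as well: partner A has given up 0.34 e of charge at the transition state, and partner B has taken up 0.34 e of charge at the transition state. Along the path the bonds change in one stage. The four forming and breaking bonds have made 45% of their change in bond order on average at the transition state. The blind forecast that the transition state would be central holds: this is a central transition state.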